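`COC(=O)[C:8]#[N+:3][N-:2]C.c1coc([C:9]#[N:5])n1`

Ring of atoms where the bonds change: C8, N3, N2, C9 and N5, the five reacting atoms at the saddle point of `COC(=O)[C:8]#[N+:3][N-:2]C.c1coc([C:9]#[N:5])n1>>COC(=O)[c:8]1[n:3][n:2](C)[c:9](-c2ncco2)[n:5]1`. As drawn, from left to right, this step is a 1,3-dipolar cycloaddition of a nitrile imine to a nitrile. The nitrile imine is `C[N-:2][N+:3]#[C:8]C(=O)OC`, an open chain. C8 carries the methyl ester group through its carbonyl carbon and is drawn triple-bonded to N3. N3 carries the formal plus charge and is bonded to N2, which carries the formal minus charge and a methyl group. The nitrile is `[N:5]#[C:9]c1ncco1`. Its cyano group is the reacting part: C9 is drawn triple-bonded to N5, and C9 is attached to the oxazole ring, at the ring carbon that stands between the ring oxygen and the ring nitrogen. Two bonds form, and they join the two ends of the carbon-nitrogen-nitrogen unit to the cyano group: C8-N5 forms between the ester-bearing carbon and the cyano nitrogen, and N2-C9 forms between the methylated nitrogen and the cyano carbon. No bond breaks. C8-N3 and N5-C9, each drawn triple in its reactant, are ring bonds in the product. What is new there is a ring of two carbons and three nitrogens with no formal charges: C8 bears the ester group, C9 the oxazole ring, N2 the methyl group, and N3 and N5 bear nothing outside the ring. In this class two molecules meet at the saddle point; level, geometries and harmonic frequencies: B3LYP-D3(BJ)/def2-SVP; ideal gases, 298.15 K, 1 atm each; barriers count from the separated molecules. To reach a free energy of activation the electronic barrier is corrected for zero-point energy, for thermal enthalpy and, through minus the temperature times its change, for entropy. A correction of +13.5 kcal/mol leads from this step's barrier of 2.7 kcal/mol in electronic energy to 16.2 kcal/mol in free energy. +13.1 kcal/mol is the entropy term by itself: where two molecules moved and turned freely, one unit does so at the saddle point, and the rest has become vibration. 39 of this class's steps give a median correction of +13.2 kcal/mol; their middle four fifths span +12.2 kcal/mol to +14.0 kcal/mol; the step told here lies inside that range. A margin of 1.0 kcal/mol around the electronic barrier plus 13.2 kcal/mol took in at least four in five of these steps: keep it for a further step. Here: 15.9 kcal/mol by the sum, 16.2 kcal/mol by the calculation: 0.3 kcal/mol apart, inside the margin.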